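`O=[N+]([O-])c1ccc([C@@H:3]2C[CH:5]=[CH:1][CH:6]=[CH:7]2)cc1`

Question: for the shift of H3 from C3 to C5 in `O=[N+]([O-])c1ccc([C@H:3]2[CH:7]=[CH:6][CH:1]=[CH:5]C2)cc1`, how high is the barrier, how long are the two partial bonds to H3 at the saddle point, and where along the way does that saddle point lie?

The forecaster could see the two drawn structures, the bonds that change, the level of theory and the medium; it could see no energy, no length and no bond order. The drawn reaction is `O=[N+]([O-])c1ccc([C@@H:3]2C[CH:5]=[CH:1][CH:6]=[CH:7]2)cc1>>O=[N+]([O-])c1ccc([C:3]2=[CH:7][CH:6]=[CH:1][CH2:5]C2)cc1`. In the reactant C3 is a saturated ring carbon that carries H3 and the nitrophenyl group. C7, C6, C1 and C5 make up the diene of the same six-membered ring. H3-C3 breaks and H3-C5 forms. C3-C7 rises to a double bond and C6-C1 rises to a double bond, while C7-C6 drops to a single bond and C1-C5 drops to a single bond. The product is `O=[N+]([O-])c1ccc(C2=CC=CCC2)cc1`, in which the aryl group stands on a doubly bonded carbon at one end of the diene.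

The forecaster pictured a thermal pericyclic hydrogen shift in which H3 would bridge C3 and C5. It reasoned that the five carbons from C3 round to C5 would share the electrons in a delocalised way during the transfer. On the barrier, the forecaster argued that the aryl group should weaken the bond from C3 to H3, since the carbon left behind would join a delocalised system with the aryl ring attached. It therefore expected a barrier somewhat below that of an unsubstituted ring of this kind. On the geometry, the forecaster thought that H3 would lie roughly midway between the two carbons, with both partial bonds stretched beyond a normal bond of carbon to hydrogen. It expected the product to be the more stable side, since the aryl ring would conjugate with the diene there, and it reasoned that the breaking bond should therefore be slightly the shorter of the two. The forecaster judged that this asymmetry would be small and that the saddle point would be central.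

Now to the calculation, beginning with the geometry. At the start of the path, the optimised structure has H3-C3 at 1.11 Å at the reactant end of the path. The saddle point is identified by a single imaginary frequency of 1489i cm-1, and in that mode H3-C3 makes up 53% of the stretching of the two forming and breaking bonds in the imaginary mode. There the breaking bond appears as H3-C3 at 1.51 Å at the transition state. The forecast of 1.42 Å for H3-C3 is 0.09 Å shorter than the calculated value and counts as a hit. The new bond is found as H3-C5 at 1.54 Å. For this second contact, the forecast of 1.46 Å for H3-C5 is 0.08 Å shorter than the calculated value and counts as a hit.

The next question is how far the bonding has changed at that point. A word on definitions: charges are IAO charges and bond orders are Wiberg bond orders in the IAO basis, at B3LYP-D3(BJ)/def2-SVP. By this count, H3-C3 has made 52% of its change in bond order at the transition state, and H3-C5 has made 44% of its change in bond order. The ring carbons show a C3-C7 bond order of 1.30 and a C7-C6 bond order of 1.49. The remaining pair shows a C6-C1 bond order of 1.41 and a C1-C5 bond order of 1.42. The calculation also assigns a synchronicity of 0.92 at the transition state, and the path runs in one stage. The average is the measure of position: on average the two forming and breaking bonds stand at 48% of their change in bond order at the transition state. As to where the saddle point lies, the blind forecast that the transition state would be central holds: this is a central transition state.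

The energies remain. As a convention, what follows is electronic energy at B3LYP-D3(BJ)/def2-TZVP on geometries from B3LYP-D3(BJ)/def2-SVP in the gas phase wherever nothing else is named, with each barrier counted from the reactant at its lowest located minimum. Across the reaction the computed structures give a reaction energy in electronic energy between the separate, relaxed molecules of the two sides at B3LYP-D3(BJ)/def2-TZVP//B3LYP-D3(BJ)/def2-SVP in the gas phase that comes to -5.4 kcal/mol. Two other functionals were applied to the same geometries, one yielding a 40.7 kcal/mol barrier in electronic energy above the reactant at its lowest located minimum at M06-2X/def2-TZVP//B3LYP-D3(BJ)/def2-SVP in the gas phase. The other yields a 41.5 kcal/mol barrier in electronic energy above the reactant at its lowest located minimum at ωB97X-D/def2-TZVP//B3LYP-D3(BJ)/def2-SVP in the gas phase. The medium was varied as well: going from the gas phase to a conductor-like polarizable continuum model of acetonitrile at B3LYP-D3(BJ)/def2-SVP, in electronic energy, moves the barrier, counted from the reactant at its lowest located minimum, by 0.1 kcal/mol, which counts as about the same. The climb to the saddle point comes out as a 39.4 kcal/mol barrier in electronic energy above the reactant at its lowest located minimum at B3LYP-D3(BJ)/def2-TZVP//B3LYP-D3(BJ)/def2-SVP in the gas phase. The blind forecast of 25.0 kcal/mol for the barrier in electronic energy above the reactant at its lowest located minimum at B3LYP-D3(BJ)/def2-TZVP//B3LYP-D3(BJ)/def2-SVP in the gas phase lies 14.4 kcal/mol under the calculated value.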